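`[CH3:1][OH:5].C[C:9](C)=[N:6]c1ccc(Br)cc1`

Which bonds around C1, O5, C9 and N6 have to be made and broken in `[CH3:1][OH:5].C[C:9](C)=[N:6]c1ccc(Br)cc1>>[CH2:1]=[O:5].C[CH:9](C)[NH:6]c1ccc(Br)cc1`?

As drawn, from left to right, this step is an uncatalysed transfer of two hydrogens from an alcohol to an imine.

What are the two molecules? The alcohol `[CH3:1][OH:5]` is methanol. C1 carries three hydrogens, H1 among them, and is joined to O5, which carries H5. The imine `C[C:9](C)=[N:6]c1ccc(Br)cc1` has its double bond between C9 and N6. C9 bears two methyl groups. N6 bears a benzene ring of six carbons, with a bromine on the ring carbon opposite the one attached to N6. Neither molecule has a formal charge.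

What has to happen in the alcohol? H1-C1 breaks and O5-H5 breaks. The two hydrogens come from neighbouring atoms, one from carbon and one from oxygen. C1-O5 rises to a double bond.

What has to happen in the imine? H1-C9 forms and H5-N6 forms. The two hydrogens arrive on neighbouring atoms, one on carbon and one on nitrogen. C9-N6 drops to a single bond.

Which hydrogen goes where? H1 passes from C1 to C9, from carbon to carbon. H5 passes from O5 to N6, from oxygen to nitrogen. All four changes to hydrogen belong to the same step.

Which parts of the molecules stay as drawn? The two methyl groups, the benzene ring, its bromine and the link between N6 and the ring stand on both sides of the arrow unchanged.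

What is new on the product side? One product is formaldehyde `[CH2:1]=[O:5]`, with O5 bonded to C1 alone. The other is the amine `C[CH:9](C)[NH:6]c1ccc(Br)cc1`, in which C9 now bears the former H1 and N6 now bears the former H5.

Counted from the separated molecules; in this class two molecules meet at the saddle point; all at B3LYP-D3(BJ)/def2-SVP in the gas phase, the geometries and harmonic frequencies too. The energy that vibrations keep at absolute zero, the zero-point energy, differs between starting point and saddle point: that difference is added. A correction of -0.6 kcal/mol leads from 19.0 kcal/mol in electronic energy to 18.4 kcal/mol with zero-point energy. 76 reactions of the class are counted: their median correction is -1.3 kcal/mol, and four of five run from -2.0 kcal/mol to -0.7 kcal/mol. What to try on a further reaction of the class: take off 1.3 kcal/mol, allow a margin of 0.7 kcal/mol; at least four cases in five stayed inside that. What the median correction gives here, 17.7 kcal/mol, misses the computed 18.4 kcal/mol by 0.7 kcal/mol: inside the margin.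

How often such an estimate holds was counted on some computed cases of the class; for further cases it may hold less often.

With the geometries unchanged, a better level, ωB97M-V/def2-TZVP, gives this step an electronic barrier of 30.7 kcal/mol.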